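Take the step as drawn, `CC(C)/[CH:2]=[S+:7]/[O-:8].FC(F)(F)OC[C:5]#[CH:9]>>CC(C)[C@H:2]1[S:7][O:8][C:5](COC(F)(F)F)=[CH:9]1`: an isopropyl group sits on C2, which is double-bonded to S7, and S7 carries O8, with a formal positive charge on S7 and a formal negative charge on O8. In the alkyne, C9 is the terminal carbon and bears a hydrogen, while C5 bears a methylene group that leads through oxygen to a trifluoromethyl group. As drawn, from left to right, this step is a 1,3-dipolar cycloaddition of a sulfine (a thiocarbonyl oxide) to an alkyne. This sulfine has two forms, and this step starts from the one with the larger group on carbon across from the oxygen; its barrier and reaction energy count from that form alone.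

Two bonds form, C2-C9 and O8-C5, and they close a five-membered ring of C2, S7, O8, C5 and C9. C2-S7 drops to a single bond. In the product, S7 stands between C2 and O8, and a double bond joins C5 and C9.

How high is the saddle point of this step above the two molecules? When the kind of energy changes, how far does that number move, and in which direction?

The level is ωB97M-V/def2-TZVP//B3LYP-D3(BJ)/def2-SVP in the gas phase, the energies are given in electronic energy and a barrier is counted from the separated molecules, unless something else is named. In the calculation, the step has a barrier of 17.7 kcal/mol in electronic energy above the separated molecules at ωB97M-V/def2-TZVP//B3LYP-D3(BJ)/def2-SVP in the gas phase. The vibrations enter next, at their zero point, and going from electronic energy to electronic energy with zero-point energy at B3LYP-D3(BJ)/def2-SVP in the gas phase moves the barrier, counted from the separated molecules, by 0.8 kcal/mol: the two values count as about the same. Turning to enthalpy, the step shows a barrier of 18.2 kcal/mol in enthalpy above the separated molecules at ωB97M-V/def2-TZVP//B3LYP-D3(BJ)/def2-SVP in the gas phase. The move to free energy is the next one, and going from electronic energy to free energy (harmonic, 1 atm) at B3LYP-D3(BJ)/def2-SVP in the gas phase raises the barrier, counted from the separated molecules, by 13.2 kcal/mol. The saddle point then stands at a barrier of 30.9 kcal/mol in free energy (harmonic, 1 atm) above the separated molecules at ωB97M-V/def2-TZVP//B3LYP-D3(BJ)/def2-SVP in the gas phase.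

The treatment of low modes after Grimme gives each vibration an entropy between that of a harmonic oscillator and that of a free rotor, and the softer the vibration, the closer to the rotor, while zero-point energy and enthalpy stay harmonic. With this treatment, the step has a barrier of 32.2 kcal/mol in free energy (low modes after Grimme, 1 atm) above the separated molecules at ωB97M-V/def2-TZVP//B3LYP-D3(BJ)/def2-SVP in the gas phase.

The standard state remains. Under the harmonic treatment, the new standard state gives a barrier of 29.0 kcal/mol in free energy (harmonic, 1 M) above the separated molecules at ωB97M-V/def2-TZVP//B3LYP-D3(BJ)/def2-SVP in the gas phase. Under the treatment after Grimme, it gives a barrier of 30.3 kcal/mol in free energy (low modes after Grimme, 1 M) above the separated molecules at ωB97M-V/def2-TZVP//B3LYP-D3(BJ)/def2-SVP in the gas phase.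

The step ends in a -51.4 kcal/mol reaction energy in electronic energy between the minima at the two ends of the path at ωB97M-V/def2-TZVP//B3LYP-D3(BJ)/def2-SVP in the gas phase. The same two minima show a -61.4 kcal/mol reaction energy in electronic energy between the minima at the two ends of the path at B3LYP-D3(BJ)/def2-SVP in the gas phase.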